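When these two molecules meet, do the new bonds of the ring grow at one pace, or does one of them run on alone? Here is the step on the board: `O=[C:2]=[C:3](Cl)Cl.COCC[C:5]#[CH:7]>>COCC[C:5]1=[CH:7][C:2](=O)[C:3]1(Cl)Cl`.

The step drawn here, read from left to right, is a [2+2] cycloaddition of a ketene with an alkyne to a cyclobutenone.

Partner A is `O=[C:2]=[C:3](Cl)Cl`, which bears C2 and C3, and partner B is `[CH:7]#[C:5]CCOC`, which bears C5 and C7.

Let us read the drawing slowly. C2 is the carbonyl carbon of partner A, and its neighbour C3 carries two chlorine atoms. In partner B, C7 is the terminal carbon with its hydrogen, and C5 carries the methoxyethyl chain. Two bonds form, C3-C5 and C2-C7. C3-C2 drops to a single bond, and C7-C5 goes from triple to double as drawn. The product has a four-membered ring of C2, C3, C5 and C7. The drawing tells us which atoms pair up, but it leaves the timing open. Do the two contacts tighten at one pace? And which partner gives electrons to the other?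

We go to the transition state. The optimised structure has 2.94 Å for C3-C5 and 1.89 Å for C2-C7 at the transition state. The finished ring then carries a C2-C7 distance of 1.49 Å at the product end of the path and a C3-C5 distance of 1.52 Å.

How far has each bond come? Here, by bond order is meant the Wiberg bond order in the IAO basis, by charge the IAO charge, at B3LYP-D3(BJ)/def2-SVP. The saddle point carries a C2-C7 bond order of 0.42 at the transition state and a C3-C5 bond order of 0.06. C2-C7 has made 40% of its change in bond order, while C3-C5 has made 6% of its change in bond order. Along the path C2-C7 changes before C3-C5. The path runs in two stages through a single transition state, with no minimum between them.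

And where between the two ends does the saddle point lie? On average the two forming bonds stand at 23% of their change in bond order at the transition state, and this is an early transition state.

Now the electrons, and with them the energies. From here on, unless the sentence names something else, read every energy as electronic energy at ωB97M-V/def2-TZVP on geometries from B3LYP-D3(BJ)/def2-SVP in the gas phase and every barrier as measured from the separated molecules. We compare the two ways the frontier orbitals can pair up: the gap from the HOMO of partner A to the LUMO of partner B at B3LYP-D3(BJ)/def2-SVP, 7.4 eV, is larger than the gap from the HOMO of partner B to the LUMO of partner A at B3LYP-D3(BJ)/def2-SVP, 4.2 eV. And the charge itself? Partner B has given up 0.29 e of charge at the transition state.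

How high is the climb to this saddle point? The calculation gives a barrier that comes to 14.0 kcal/mol in electronic energy above the separated molecules at ωB97M-V/def2-TZVP//B3LYP-D3(BJ)/def2-SVP in the gas phase.

Where does the step end? Beyond the saddle point the path runs on to the ring, with a -57.4 kcal/mol reaction energy in electronic energy between the separate, relaxed molecules of the two sides at ωB97M-V/def2-TZVP//B3LYP-D3(BJ)/def2-SVP in the gas phase.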